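Student: What happens to the atoms in this step, and what allowance belongs on its barrier when two kinds of calculation are on hand?

Tutor: Start with the drawing and with what sits on each reacting atom: `[CH:6]#[N+:4][CH2-:2].CS/[CH:3]=[CH:5]/C>>CS[C@H:3]1[CH:6]=[N:4][CH2:2][C@@H:5]1C`. As drawn, from left to right, this step is a 1,3-dipolar cycloaddition of a nitrile ylide to an alkene. Take the ylide to begin with. C6 carries one hydrogen and is triple-bonded to N4. N4 bears the formal positive charge and has C2 as its other neighbour. C2 is a methylene end with the formal negative charge. Both ends of the ylide, C6 and C2, therefore carry hydrogen and no other group, and N4 stands between them.

Now the alkene. C3 and C5 are joined by the double bond, and each carries one hydrogen. C3 also carries a methylthio group, attached through its sulfur atom, and C5 carries a methyl group. The drawing places these two groups trans across the double bond.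

Two bonds form in this step. C6-C3 forms, joining the ylide's triple-bonded carbon to the sulfur-bearing carbon of the alkene. C2-C5 forms, joining the methylene end to the methyl-bearing carbon. C3-C5 drops to a single bond.

The product holds a new five-membered ring of C3, C6, N4, C2 and C5, with a carbon-nitrogen double bond in place of the ylide's triple bond and with neither formal charge remaining. C3 now bears the methylthio group and one hydrogen, C5 the methyl group and one hydrogen, and each is drawn with a defined configuration.

Both barriers are electronic energies in the gas phase, counted from the separated molecules, on geometries from B3LYP-D3(BJ)/def2-SVP. The barrier of this step: 11.7 kcal/mol at M06-2X/def2-TZVP; 11.4 kcal/mol at ωB97M-V/def2-TZVP; the move, -0.3 kcal/mol. Over 104 steps of the class, computed alike, that change has a median of -0.2 kcal/mol; its middle eight tenths run from -0.5 kcal/mol to +0.1 kcal/mol: this step lies inside that span. A small median move, -0.2 kcal/mol: what counts on a next step of this class computed alike is the allowance, 0.3 kcal/mol around the barrier at M06-2X/def2-TZVP with the median added: it held in eight of ten or more of these steps. This step's own sum, 11.5 kcal/mol, misses its barrier at ωB97M-V/def2-TZVP by 0.1 kcal/mol: within the allowance; with nothing added the two barriers lie 0.3 kcal/mol apart; this step is itself among the 104 steps counted.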